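In the reactant of `C[NH:1][C@@H:5](C)[CH2:6][O:3]O>>C[NH:1][CH2:6][C@@H:5](C)[O:3]O`, the methylamino nitrogen N1 sits on C5 and the hydroperoxy group, through O3, sits on the neighbouring C6. The steps of one class all share one pattern of changing bonds between the same elements; in this step a carbon-nitrogen bond forms, a carbon-oxygen bond forms, a carbon-nitrogen bond breaks and a carbon-oxygen bond breaks; the members are steps that start from one molecule, taken from two public data sets and computed anew. Of a structure only the changing bonds, and which of them have an atom in common, decide on membership; 10 non-hydrogen atoms is the largest member's size. The reactant `C[NH:1][C@@H:5](C)[CH2:6][O:3]O` is a neutral open chain of seven non-hydrogen atoms, carrying a secondary amine and a hydroperoxide on a three-carbon backbone. No ring or multiple bond is drawn in it, and no atom bears a formal charge. C5 is a methine carbon bearing one hydrogen, a methyl group, N1 and C6. C6 is a methylene carbon bearing two hydrogens, C5 and O3. Beside C5, N1 bears a methyl group and one hydrogen, while O3 bears the terminal hydroxyl oxygen beside C6. Four bonds change in the step: C5-N1 breaks and C6-O3 breaks, while C6-N1 forms and C5-O3 forms. At the saddle point the reacting atoms N1, C5, C6 and O3 form a ring of four atoms. The product `C[NH:1][CH2:6][C@@H:5](C)[O:3]O` has C5-O3 and C6-N1 as its new bonds: the methine carbon C5 now bears the hydroperoxy group, and the methylene carbon C6 bears the methylamino group. Geometries from B3LYP-D3(BJ)/def2-SVP; on them electronic energies in the gas phase, barriers from the minimum at the reactant end of the path. 78.3 kcal/mol at B3LYP/def2-SVP, 78.0 kcal/mol at B3LYP-D3(BJ)/def2-SVP: this step's barrier moves by -0.3 kcal/mol between the two. Over 107 steps of the class, computed alike, that change has a median of -0.2 kcal/mol; its middle eight tenths run from -0.8 kcal/mol to +0.3 kcal/mol: this step lies inside that span. In the median the class hardly moves, by -0.2 kcal/mol: what matters is the allowance; what carries over to a next step computed alike is the barrier at B3LYP/def2-SVP plus the class's median, with an allowance of 0.6 kcal/mol, as an estimate of the barrier at B3LYP-D3(BJ)/def2-SVP: the sum lay that near in eight of ten or more of the steps counted. With nothing added this step's barriers at B3LYP/def2-SVP and at B3LYP-D3(BJ)/def2-SVP lie 0.3 kcal/mol apart; with the median added the sum reads 78.1 kcal/mol and misses by 0.1 kcal/mol: within the allowance. This step belongs to the 107 steps counted.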